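`CC[CH:7]=[C:8]=O.O=[C:3]=[CH:5]Br`

Start with the groups at the reacting atoms, an ethyl group on C7 and a bromine atom on C5, in the step as you have it drawn: `CC[CH:7]=[C:8]=O.O=[C:3]=[CH:5]Br>>CC[C@H:7]1[C:8](=O)[C@H:5](Br)[C:3]1=O`. The step drawn here, read from left to right, is a [2+2] cycloaddition of two ketenes to a cyclobutane-1,3-dione. What do you have on the left? Two separate molecules: `CC[CH:7]=[C:8]=O`, the ketene that carries the ethyl group, and `O=[C:3]=[CH:5]Br`, the ketene that carries the bromine atom. Beside each of those groups, on the same carbon, you find one hydrogen. C8 and C3 are the central ketene carbons, each with its doubly bonded oxygen. And on the right? One molecule, `CC[C@H:7]1[C:8](=O)[C@H:5](Br)[C:3]1=O`, built on a four-membered ring with two ketone groups. Which bonds are new? C7-C3 forms, joining the ethyl-bearing carbon to the central carbon of the other ketene, and C8-C5 forms, joining the bromine-bearing carbon to the central carbon of the first. What is gone? The double bond C7-C8 drops to a single bond, and the double bond C5-C3 drops to a single bond. In the product C7 and C5 are each drawn with a defined configuration. The two reaction energies told here are taken between the separate, relaxed molecules of the two sides, as the product side's energy less the reactant side's; throughout this class two molecules become one; geometries, harmonic frequencies and energies are all computed at B3LYP-D3(BJ)/def2-SVP in the gas phase. In electronic energy the reaction energy is -32.1 kcal/mol, with zero-point energy -28.6 kcal/mol: this step's correction comes to +3.5 kcal/mol. Zero-point energy is what vibrations hold even at absolute zero; two molecules end as one, so free motion has turned into further vibrations, and the product side holds more zero-point energy. Over 22,029 computed steps of every class in which two molecules become one (up to 28 non-hydrogen atoms), around a median of +4.5 kcal/mol, four in five of the corrections lie from +3.4 kcal/mol to +5.6 kcal/mol; a step of an unknown class can go by this: add 4.5 kcal/mol to its electronic reaction energy, give or take 1.1 kcal/mol. That count is mostly of cycloadditions, though, and a whole class of any kind can lie outside its margin. +3.4 kcal/mol is the median correction of 52 counted steps of this one class; four in five of them lie from +3.2 kcal/mol to +3.7 kcal/mol; the step told here stands inside that range. To estimate the reaction energy with zero-point energy of a further step of this class, add 3.4 kcal/mol to its electronic reaction energy and allow 0.3 kcal/mol, as far as that range reaches from the median; the two margins come from how far the corrections scatter; the error of the level itself is in neither. On this step, by the count of molecules alone, -32.1 kcal/mol plus 4.5 kcal/mol gives -27.6 kcal/mol, 1.0 kcal/mol from the computed -28.6 kcal/mol: inside the count's margin of 1.1 kcal/mol. The class's rule on this step: -32.1 kcal/mol plus 3.4 kcal/mol gives -28.7 kcal/mol, 0.1 kcal/mol from the computed -28.6 kcal/mol, inside the class's margin of 0.3 kcal/mol; of the two the class's rule lands nearer.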